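What sits on the reacting atoms here? Take the reaction as drawn: `O=[N+]([O-])c1cccc([C@H:6]2[CH:8]=[CH:9][CH2:3][N:7]=[N:1]2)c1>>O=[N+]([O-])c1cccc(/[CH:6]=[CH:8]/[CH:9]=[CH2:3])c1.[N:7]#[N:1]`. The step drawn here, read from left to right, is a retro-Diels-Alder loss of dinitrogen from a 3,6-dihydropyridazine to a diene.

Start with C6, the carbon that carries the aryl group. You find a phenyl ring on it, with a nitro group meta to that attachment, plus one hydrogen, and the drawing marks C6 as a stereocentre. And the other end? C3 is a methylene carbon with two hydrogens. Between these two stand C8 and C9, each with one hydrogen and joined by a double bond. N1 and N7 carry no hydrogen; they are joined by a double bond, with N1 bonded to C6 and N7 bonded to C3.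

What is the molecule on the left, then? It is a single compound whose ring has six members, four carbons and two nitrogens, with the aryl group as its one substituent.

What stands on the right? Two separate molecules. One is an open chain of four carbons in the sequence C6, C8, C9, C3, with the aryl group at one end and a methylene group at the other; its double bond at C6 is drawn trans, and C6 is no stereocentre there. The other is dinitrogen, made of N7 and N1 alone.

Which bonds are gone? Two break: C6-N1 and C3-N7. Which are new? Look for a bond between atoms unbonded on the left, and you find none. C6-C8 rises to a double bond, and C9-C3 rises to a double bond. C8-C9 drops to a single bond. N7-N1 rises to a triple bond.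

All energies are electronic energies in the gas phase; reaction energies are differences between the separate, relaxed molecules of the two sides; one set of geometries, optimised at B3LYP-D3(BJ)/def2-SVP, serves both levels. The reaction energy of this step is -44.1 kcal/mol at B3LYP/def2-SVP, -37.6 kcal/mol at B3LYP-D3(BJ)/def2-SVP: the reaction energy shifts by +6.5 kcal/mol. For this class (345 counted steps), the median shift is +3.9 kcal/mol, with eight of ten between +3.3 kcal/mol and +5.6 kcal/mol; this step, one of those counted, lies over that span. With a further step of this class in hand, add 3.9 kcal/mol to its reaction energy at B3LYP/def2-SVP to estimate the one at B3LYP-D3(BJ)/def2-SVP, give or take 1.7 kcal/mol, as far as that span reaches from the median; what the margin covers is the shift's spread among the counted steps, not the error of either level. On this step: -44.1 kcal/mol plus 3.9 kcal/mol gives -40.2 kcal/mol, where B3LYP-D3(BJ)/def2-SVP gives -37.6 kcal/mol, 2.6 kcal/mol away, outside the margin.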